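The drawn step is `O(C)c1c(cc(cc1)/C=C/C(c1cc(C)c([c:6]c1OC[CH:8]=[CH2:1])C)=O)OCc1ccccc1>>c1(ccccc1)COc1c(OC)ccc(/C=C/C(c2cc(c(C)[c:6]3[C@H:8]([CH2:1])COc23)C)=O)c1`. In the reactant, C6 is a radical centre in a benzene ring and carries no hydrogen. One neighbouring ring carbon bears a methyl group, and the other bears the ether oxygen of the allyl group. From that oxygen a methylene group leads to C8, which carries one hydrogen and is doubly bonded to the terminal methylene carbon C1. The ketone carbonyl stands on the next ring carbon beyond the oxygen-bearing one. The carbonyl carbon also carries an unsaturated chain that ends in a second aryl ring with methoxy and benzyloxy groups, and none of these groups is bonded to a reacting atom.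

The drawing shows a five-membered ring closure by an aryl radical onto an allyl group. As drawn, C8-C6 forms and no bond breaks, while C1-C8 becomes a single bond. The radical centre of the product is C1, a methylene carbon outside the new ring.

How far apart are C8 and C6 in the transition structure, and how far has the double bond between C1 and C8 changed there? The reactant has C1-C8 measuring 1.32 Å in the path's first minimum. The optimised saddle-point structure has C8-C6 measuring 2.33 Å in the transition structure, beside C1-C8 at 1.34 Å at the saddle point. The product has C8-C6 of length 1.52 Å in the path's last minimum, beside C1-C8 of length 1.48 Å at the product end.

How large is the barrier, and how much energy separates the two sides? The neural network potential OrbMol v2 gave both energies and geometries. For the energies, the zero is the path's first minimum, with gas-phase electronic energy. The ring closure faces a 2.1 kcal/mol barrier. For the balance of the step, the computation shows a reaction energy that comes to -34.6 kcal/mol between the path's two minima. A single initial conformer stands behind the barrier. The potential stands in for ωB97M-V/def2-TZVPD.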